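Student: What changes, atom by atom, when this ring gives up carbon monoxide?

Tutor: Let us read it off the drawing, `CC(=O)N(C)c1cccc([C:1]2=[CH:8][C:6](=[O:7])[C:3](=[O:2])[O:9]2)c1>>CC(=O)N(C)c1cccc([C:1]([CH:8]=[C:6]=[O:7])=[O:9])c1.[C-:3]#[O+:2]`. As drawn, from left to right, this step is a loss of carbon monoxide from a furan-2,3-dione to an alpha-oxoketene. Take the groups on the ring of the reactant, `CC(=O)N(C)c1cccc([C:1]2=[CH:8][C:6](=[O:7])[C:3](=[O:2])[O:9]2)c1`. C1 carries a benzene ring, and meta to C1 on that benzene ring stands a nitrogen bearing a methyl group and an acetyl group. Next to C1 lies C8, the one ring carbon with a hydrogen. C8 is bonded to C6, which carries O7 as a ketone oxygen. C6 is bonded to C3, which carries O2, so two carbonyl groups stand side by side. O9 links C3 back to C1, and the ring has five members. The two bonds that break, O9-C3 and C3-C6, both end at C3, which leaves with O2 as `[C-:3]#[O+:2]`. C3-O2, a double bond in the reactant, is a triple bond in that molecule, with a formal negative charge on C3 and a formal positive charge on O2. The remaining atoms make up `CC(=O)N(C)c1cccc([C:1](=[O:9])[CH:8]=[C:6]=[O:7])c1`. O9, now bonded to C1 alone, is a ketone oxygen beside the benzene ring: O9-C1 rises to a double bond. C8-C1 drops to a single bond. C6-C8 rises to a double bond, which gives C6 two double bonds, one to C8 and one to O7.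

No structure was relaxed in a solvent model: each such model acts on the gas-phase geometries as they are; the zero of every barrier is the reactant at its lowest located minimum; the barriers told here are electronic energies, all at B3LYP-D3(BJ)/def2-SVP. This step's barrier stands at 28.5 kcal/mol in the gas phase and at 30.3 kcal/mol in a conductor-like polarizable continuum model of toluene, a shift of +1.8 kcal/mol with the change of medium. Taking the 368 counted steps of the class together, the barrier shifts by a median of +1.7 kcal/mol, in eight of ten steps by +0.9 kcal/mol to +2.0 kcal/mol; this step belongs to those counted and lies within that span. Turning to a further step of this class, the estimate of the barrier in the conductor-like model of toluene is the value in the gas phase plus 1.7 kcal/mol; the margin on that is 0.8 kcal/mol, the farthest that the span runs from its median; what the margin covers is the shift's spread among the counted steps, not a model's error. For the step at hand, 28.5 kcal/mol plus 1.7 kcal/mol gives 30.2 kcal/mol, beside 30.3 kcal/mol computed in the conductor-like model of toluene, and that leaves 0.1 kcal/mol, inside the margin; with nothing added the gap would be 1.8 kcal/mol.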